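Question: what does "the barrier" of the cycloaddition of `C=CC(=C)C` with `C=CC(=O)OC` mean, and which numbers may be quoted for it?

Begin with the structures as drawn. In `C[C:9]([CH:7]=[CH2:2])=[CH2:1]` the four reacting carbons run C1, C9, C7, C2; C9 carries a methyl group, C7 a hydrogen, and both ends, C1 and C2, are methylene carbons. In `COC(=O)[CH:3]=[CH2:4]` the methyl ester group sits on C3, while C4 is a methylene end. The product `COC(=O)[C@@H:3]1[CH2:2][CH:7]=[C:9](C)[CH2:1][CH2:4]1` is a six-membered carbocycle. Two bonds form, C2-C3 and C1-C4. C2-C7, C9-C1 and C3-C4 each drop to a single bond, and C7-C9 rises to a double bond. The ester-bearing C3 thus ends up next to C2, and the methyl-bearing C9 next to C1. At the saddle point the reacting atoms form a ring of six atoms, with the diene s-cis and the approach exo.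

How high is this one saddle point, and how does the answer depend on what is counted? A convention comes before any number: unless something else is named, an energy here is an electronic energy at ωB97M-V/def2-TZVP on geometries from B3LYP-D3(BJ)/def2-SVP in the gas phase, and a barrier is counted from the separated molecules. On that footing the calculation finds a 17.9 kcal/mol barrier in electronic energy above the separated molecules at ωB97M-V/def2-TZVP//B3LYP-D3(BJ)/def2-SVP in the gas phase.

Now the kind of energy. Zero-point energy is the vibrational energy that a molecule keeps even in its lowest vibrational state. Including it leads to a 19.4 kcal/mol barrier in electronic energy with zero-point energy above the separated molecules at ωB97M-V/def2-TZVP//B3LYP-D3(BJ)/def2-SVP in the gas phase. Thermal terms then yield an 18.8 kcal/mol barrier in enthalpy above the separated molecules at ωB97M-V/def2-TZVP//B3LYP-D3(BJ)/def2-SVP in the gas phase. The next kind is a 31.6 kcal/mol barrier in free energy (harmonic, 1 atm) above the separated molecules at ωB97M-V/def2-TZVP//B3LYP-D3(BJ)/def2-SVP in the gas phase. What does the treatment of the low modes change? With it the result is a 32.6 kcal/mol barrier in free energy (low modes after Grimme, 1 atm) above the separated molecules at ωB97M-V/def2-TZVP//B3LYP-D3(BJ)/def2-SVP in the gas phase. What does the standard state change? The harmonic value becomes a 29.7 kcal/mol barrier in free energy (harmonic, 1 M) above the separated molecules at ωB97M-V/def2-TZVP//B3LYP-D3(BJ)/def2-SVP in the gas phase, and with both choices made the step has a 30.7 kcal/mol barrier in free energy (low modes after Grimme, 1 M) above the separated molecules at ωB97M-V/def2-TZVP//B3LYP-D3(BJ)/def2-SVP in the gas phase.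

Now the level of theory, on the same geometries. Side by side, with the saddle point and the minima on both sides kept as optimised at B3LYP-D3(BJ)/def2-SVP, the barrier in electronic energy above the separated molecules in the gas phase comes to 11.0 kcal/mol at B3LYP-D3(BJ)/def2-SVP, 14.5 kcal/mol at B3LYP-D3(BJ)/def2-TZVP, 9.1 kcal/mol at PBE0-D3(BJ)/def2-SVP, 11.5 kcal/mol at PBE0-D3(BJ)/def2-TZVP and 17.9 kcal/mol at ωB97M-V/def2-TZVP. Against the geometry's own level, going from B3LYP-D3(BJ)/def2-SVP to B3LYP-D3(BJ)/def2-TZVP//B3LYP-D3(BJ)/def2-SVP, in electronic energy in the gas phase, raises the barrier, counted from the separated molecules, by 3.5 kcal/mol. With the other functional, going from B3LYP-D3(BJ)/def2-SVP to PBE0-D3(BJ)/def2-SVP//B3LYP-D3(BJ)/def2-SVP, in electronic energy in the gas phase, lowers the barrier, counted from the separated molecules, by 2.0 kcal/mol. Finally among the levels, going from B3LYP-D3(BJ)/def2-SVP to PBE0-D3(BJ)/def2-TZVP//B3LYP-D3(BJ)/def2-SVP, in electronic energy in the gas phase, moves the barrier, counted from the separated molecules, by 0.4 kcal/mol, which counts as about the same.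

The medium comes at the end. For the first continuum, going from the gas phase to a conductor-like polarizable continuum model of toluene at B3LYP-D3(BJ)/def2-SVP, in electronic energy, moves the barrier, counted from the separated molecules, by 0.3 kcal/mol, which counts as about the same. For the second, going from the gas phase to a conductor-like polarizable continuum model of acetonitrile at B3LYP-D3(BJ)/def2-SVP, in electronic energy, moves the barrier, counted from the separated molecules, by 0.5 kcal/mol, which counts as about the same.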